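Exam question: for the step `CC(C)(c1cccc(F)c1)[C:6]#[CH:5].C[B:3](Cl)[Cl:2]>>CC(C)(c1cccc(F)c1)/[C:6](=[CH:5]/[Cl:2])[B:3](C)Cl`, say which bonds change, how far each has come at the transition state, and what the step costs.

Of the bonds that change at the four reacting atoms, which has come furthest at the transition state?

The step drawn here, read from left to right, is a haloboration of an alkyne, boron and the halogen adding to one side over four centres.

Partner A is `[CH:5]#[C:6]C(C)(C)c1cccc(F)c1`, which bears C5 and C6, and partner B is `C[B:3](Cl)[Cl:2]`, which bears Cl2 and B3.

Start from the drawing. In partner A, C5 is the alkyne end and carries one hydrogen, while C6 carries a quaternary carbon, which in turn holds two methyl groups and a phenyl ring with fluorine in the meta position. In partner B, B3 carries a methyl group and two chlorine atoms, and Cl2 is one of these. Comparing the two sides of the arrow, two bonds form, C6-B3 and C5-Cl2, and one breaks, B3-Cl2. C6-C5 is drawn triple on the left and double on the right. The methyl group and the second chlorine stay on boron, and the hydrogen stays on C5.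

That leaves open questions. How far apart are the reacting atoms at the transition state? Does the bond to boron keep pace with the bond to chlorine? How does the loss of Cl2 from boron stand beside its arrival at C5? Which partner gives electrons?

Take the geometry. The saddle point shows lengths of 1.74 Å for C6-B3 and 2.45 Å for C5-Cl2 and 1.96 Å for B3-Cl2 at the transition state. For comparison, the two ends of the path hold B3-Cl2 measuring 1.77 Å at the reactant end of the path, C6-B3 measuring 1.57 Å at the product end of the path and C5-Cl2 measuring 1.75 Å.

Next, how far has each bond come? By bond order is meant the Wiberg bond order in the IAO basis, by charge the IAO charge, at B3LYP-D3(BJ)/def2-SVP. The saddle point carries a bond order of 0.60 for C6-B3 at the transition state, a bond order of 0.23 for C5-Cl2 and a bond order of 0.78 for B3-Cl2. The alkyne link shows a bond order of 2.21 for C6-C5. C6-B3 has covered 62% of the way to its product bond order; C5-Cl2 has covered 22% of the way to its product bond order; B3-Cl2 has covered 36% of the way to its product bond order. Put side by side, at the transition state, C5-Cl2 is less advanced than C6-B3, and at the transition state, B3-Cl2 is less advanced than C6-B3. Along the path C5-Cl2 and B3-Cl2 change together, and along the path the bonds change in one stage. On average the three forming and breaking bonds stand at 40% of their change in bond order at the transition state, and the transition state is early.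

Now the height of the step. The level is ωB97M-V/def2-TZVP//B3LYP-D3(BJ)/def2-SVP in the gas phase, the energies are given in electronic energy and a barrier is counted from the complex of the two partners, unless something else is named. For this step the calculation gives a barrier that comes to 25.1 kcal/mol in electronic energy above the complex of the two partners at ωB97M-V/def2-TZVP//B3LYP-D3(BJ)/def2-SVP in the gas phase.

What does it cost to bend each partner into shape, and what do the bent partners get back from each other? The 17.1 kcal/mol of electronic energy to distort partner A, the 29.3 kcal/mol of electronic energy to distort partner B and the electronic interaction energy of -31.3 kcal/mol between them add up to the barrier of 15.1 kcal/mol in electronic energy above the separated molecules at B3LYP-D3(BJ)/def2-SVP in the gas phase. The electronic distortion energy of partner B at B3LYP-D3(BJ)/def2-SVP in the gas phase, 29.3 kcal/mol, is larger than that of partner A, 17.1 kcal/mol.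

Which partner gives electrons? On the orbitals, the gap from the HOMO of partner A to the LUMO of partner B at B3LYP-D3(BJ)/def2-SVP, 5.7 eV, is smaller than the gap from the HOMO of partner B to the LUMO of partner A at B3LYP-D3(BJ)/def2-SVP, 7.8 eV. In the charges, partner A has given up 0.30 e of charge at the transition state, and partner B has taken up 0.30 e of charge at the transition state.

Where does the step end? The path closes with a -7.5 kcal/mol reaction energy in electronic energy between the minima at the two ends of the path at ωB97M-V/def2-TZVP//B3LYP-D3(BJ)/def2-SVP in the gas phase.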